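Look at this step with me: `CO[C:7](=O)[C@@:1]1(C)[CH:8]=[CH:9][C:2](N(C)C(C)=O)=[CH:3]1>>CO[C:7](=O)[C@H:3]1[C:1](C)=[CH:8][CH:9]=[C:2]1N(C)C(C)=O`. On seeing these structures the forecaster pictured C7 passing from C1 across to C3 in a bridged arrangement. It reasoned that C7 should travel in one concerted motion.

What can you read off the drawing yourself? C7 is the carbonyl carbon of the ester group, and in the reactant it sits on C1, a ring carbon that also carries a methyl group. The ring has five members. C3 is a neighbour of C1, and it is bonded to C2, which carries the amide nitrogen. In the product C7 sits on C3, C3 carries a hydrogen, and the methyl group stays on C1. So C7-C3 forms and C7-C1 breaks. In the ring, C1-C8 rises to a double bond and C2-C9 rises to a double bond, while C3-C2 drops to a single bond and C9-C8 drops to a single bond.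

The step drawn here, read from left to right, is a [1,5]-sigmatropic shift of an acyl group around a cyclopentadiene ring.

How would you estimate the barrier with only these drawings in hand? The forecaster reasoned that the ester group should migrate readily, with an electron-poor carbonyl carbon and a pi system able to interact with the ring. The forecaster argued that the amide nitrogen on C2 would push electron density into the double bond between C2 and C3. That donation should make C3 nucleophilic and ready to bond to C7. The forecaster reasoned that the methyl group on C1 would stabilise the partial radical or cationic character left there as C7 moved away. The forecaster concluded that these effects should all help, and that a firm figure for the barrier could be named on the strength of them.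

And the geometry? The forecaster expected both partial bonds to be long and close to equal at the transition state. The forecaster reasoned that C3 should pull its bond to C7 slightly forward, so that C7-C3 would be marginally shorter than C7-C1. It judged that the balance should still be close enough to call the transition state central.

Now open the calculation, and begin with the bond that has to break. The reactant has C7-C1 measuring 1.54 Å at the reactant end of the path. The calculated saddle point is the transition state, and there you find C7-C1 measuring 1.84 Å at the transition state. The forecast of 2.15 Å for C7-C1 is 0.31 Å longer than the calculated value.

What about the bond that forms? The product has C7-C3 measuring 1.52 Å at the product end of the path. The transition state has C7-C3 measuring 1.81 Å at the transition state. The forecast of 2.12 Å for C7-C3 is 0.31 Å longer than the calculated value.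

How far have the bonds come at that point? You need one definition for this: by bond order is meant the Wiberg bond order in the IAO basis, by charge the IAO charge, at B3LYP-D3(BJ)/def2-SVP. The transition state has C7-C3 with a bond order of 0.47 at the transition state and C7-C1 with a bond order of 0.47. C7-C3 stands at 50% of its change in bond order, and C7-C1 stands at 49% of its change in bond order. The two forming and breaking bonds have made 50% of their change in bond order on average. The blind forecast that the transition state would be central holds: the saddle point is central. C7-C3 and C7-C1 are about equally far along at the transition state.

And the ring? The transition state has C1-C8 with a bond order of 1.29 at the transition state and C2-C9 with a bond order of 1.36. The ring also has C3-C2 with a bond order of 1.29 and C9-C8 with a bond order of 1.47.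

What does the whole path look like? Along the path the bonds change in one stage, and along the path C7-C3 and C7-C1 change together.

That leaves the energies, and here is their convention: energies are given in electronic energy at B3LYP-D3(BJ)/def2-TZVP//B3LYP-D3(BJ)/def2-SVP in the gas phase, unless something else is named, and a barrier is counted from the minimum at the reactant end of the path. What does the step give from end to end? The calculation arrives at a reaction energy in electronic energy between the minima at the two ends of the path at B3LYP-D3(BJ)/def2-TZVP//B3LYP-D3(BJ)/def2-SVP in the gas phase that comes to -7.5 kcal/mol.

What happens when a medium surrounds the molecule? Going from the gas phase to the SMD (solvation model based on density) continuum model of toluene at B3LYP-D3(BJ)/def2-SVP, in electronic energy, moves the barrier, counted from the reactant at its lowest located minimum, by 0.4 kcal/mol, which counts as about the same. Going from the gas phase to the SMD (solvation model based on density) continuum model of acetonitrile at B3LYP-D3(BJ)/def2-SVP, in electronic energy, moves the barrier, counted from the reactant at its lowest located minimum, by 0.9 kcal/mol, which counts as about the same.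

So how high is the barrier itself? The barrier in electronic energy above the minimum at the reactant end of the path in the gas phase, always with the saddle point and the minima on both sides as optimised at B3LYP-D3(BJ)/def2-SVP, comes to 26.5 kcal/mol at B3LYP-D3(BJ)/def2-SVP, 27.8 kcal/mol at M06-2X/6-311+G(d,p), 27.9 kcal/mol at M06-2X/def2-TZVP, 27.7 kcal/mol at ωB97X-D/def2-SVP and 28.3 kcal/mol at B3LYP-D3(BJ)/def2-TZVP. The blind forecast of 25.0 kcal/mol for the barrier in electronic energy above the minimum at the reactant end of the path at B3LYP-D3(BJ)/def2-TZVP//B3LYP-D3(BJ)/def2-SVP in the gas phase lies 3.3 kcal/mol under the calculated value.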